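Which groups sit on the reacting atoms of `C[C@@]1(C=O)C[C@@H:8]2[CH:4]=[N:7][C@@:1]1(C)[N:2]=[N:9]2>>C[C@@]1(C=O)C[CH:8]=[CH:4][N:7]=[C:1]1C.[N:9]#[N:2]`? C1 carries a methyl group and joins a quaternary carbon that bears a second methyl group and an aldehyde group. C8 carries one hydrogen and a methylene group, and that methylene group links it to the same quaternary carbon. C4 carries one hydrogen and a double bond to N7, and N7 is bonded to C1. N2 and N9 share a double bond and span C1 and C8.

Which bonds change? C1-N2 and N9-C8 break. C1-N7 rises to a double bond, C8-C4 rises to a double bond, and C4-N7 drops to a single bond. N2-N9 leaves as the triple bond of dinitrogen. What stays behind is a six-membered ring.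

The step drawn here, read from left to right, is a retro-Diels-Alder loss of dinitrogen from the bicyclic adduct of an azine and an alkene.

How much energy should that release? The forecaster reasoned that dinitrogen was an exceptionally stable small molecule. It reasoned that the product ring would gain conjugation from its carbon-carbon and carbon-nitrogen double bonds. The forecaster thought that the methyl group on C1 would stabilise the new imine carbon. It assumed that the quaternary carbon with its aldehyde group would be a spectator. From the structures one would expect a downhill reaction.

And how high should the barrier be? The forecaster pictured the two carbon-nitrogen bonds stretching in near synchrony through an early transition state. It reasoned that the forming ring would already be preorganized.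

What does the calculation give for the climb? Energies are given in electronic energy at ωB97M-V/def2-TZVP//B3LYP-D3(BJ)/def2-SVP in the gas phase, unless something else is named, and a barrier is counted from the reactant at its lowest located minimum. The saddle point has a barrier in electronic energy above the reactant at its lowest located minimum at ωB97M-V/def2-TZVP//B3LYP-D3(BJ)/def2-SVP in the gas phase that comes to 10.3 kcal/mol. The blind forecast of 27.0 kcal/mol for the barrier in electronic energy above the reactant at its lowest located minimum at ωB97M-V/def2-TZVP//B3LYP-D3(BJ)/def2-SVP in the gas phase lies 16.7 kcal/mol over the calculated value.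

Does that number stay put from one level to another? On the geometries optimised at B3LYP-D3(BJ)/def2-SVP, the saddle point's and those of the minima on both sides, the barrier in electronic energy above the reactant at its lowest located minimum in the gas phase comes to 6.9 kcal/mol at B3LYP-D3(BJ)/def2-SVP, 6.7 kcal/mol at B3LYP-D3(BJ)/6-31G(d), 5.6 kcal/mol at B3LYP-D3(BJ)/def2-TZVP, 9.1 kcal/mol at M06-2X/6-311+G(d,p) and 10.3 kcal/mol at ωB97M-V/def2-TZVP.

Measured from the geometry's own level, two of the shifts keep the functional. Set against B3LYP-D3(BJ)/def2-SVP, B3LYP-D3(BJ)/6-31G(d)//B3LYP-D3(BJ)/def2-SVP moves the barrier, counted from the reactant at its lowest located minimum, by 0.2 kcal/mol, which counts as about the same, both in electronic energy in the gas phase. Set against B3LYP-D3(BJ)/def2-SVP, B3LYP-D3(BJ)/def2-TZVP//B3LYP-D3(BJ)/def2-SVP lowers the barrier, counted from the reactant at its lowest located minimum, by 1.3 kcal/mol, both in electronic energy in the gas phase. With the functional changed as well, set against B3LYP-D3(BJ)/def2-SVP, M06-2X/6-311+G(d,p)//B3LYP-D3(BJ)/def2-SVP raises the barrier, counted from the reactant at its lowest located minimum, by 2.3 kcal/mol, both in electronic energy in the gas phase.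

Where does the step lead? The path ends in a -35.8 kcal/mol reaction energy in electronic energy between the minima at the two ends of the path at ωB97M-V/def2-TZVP//B3LYP-D3(BJ)/def2-SVP in the gas phase. The calculation also has a -33.9 kcal/mol reaction energy in electronic energy between the minima at the two ends of the path at B3LYP-D3(BJ)/def2-SVP in the gas phase. Separation brings a -34.5 kcal/mol reaction energy in electronic energy between the separate, relaxed molecules of the two sides at ωB97M-V/def2-TZVP//B3LYP-D3(BJ)/def2-SVP in the gas phase. The blind forecast of -45.0 kcal/mol for the reaction energy in electronic energy between the separate, relaxed molecules of the two sides at ωB97M-V/def2-TZVP//B3LYP-D3(BJ)/def2-SVP in the gas phase lies 10.5 kcal/mol under the calculated value.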